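The bonds to be made and broken, named by their atom labels, can be read from the drawn reaction `CCOc1cc[c:4](-[c:7]2[n:1][o:6][c:3](=O)[o:8]2)cc1>>CCOc1cc[c:4]([N:1]=[C:7]=[O:8])cc1.O=[C:3]=[O:6]`. The step drawn here, read from left to right, is a loss of carbon dioxide from a dioxazolone to an isocyanate (the Lossen type). C4-N1 is the one bond that forms, and C4-C7, N1-O6 and C3-O8 break.

In the reactant `CCOc1cc[c:4](-[c:7]2[n:1][o:6][c:3](=O)[o:8]2)cc1`, a five-membered ring runs from C7 to N1, on to O6, on to C3, on to O8 and back to C7. C3 is the carbonyl carbon of this ring: it carries an oxygen outside the ring through a double bond, and its ring neighbours are O6 and O8. C7 is the ring carbon that holds the benzene ring, attached through C4. N1 stands between C7 and O6, so the ring contains a nitrogen-oxygen single bond. O8 links C3 to C7. On the benzene ring, an ethoxy group stands para to C4. That group takes no part in the bond changes, and no bond to hydrogen changes. Neither side of the equation carries a formal charge.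

C4-C7 lies outside the five-membered ring, whereas N1-O6 and C3-O8 lie within it, so breaking those two opens the ring into two pieces. In the isocyanate `CCOc1cc[c:4]([N:1]=[C:7]=[O:8])cc1`, C4 now bears N1, and C7 stands between N1 and O8, with C7-O8 risen to a double bond. The second product, `O=[C:3]=[O:6]`, consists of C3, its carbonyl oxygen and O6, with O6-C3 risen to a double bond.

On geometries from B3LYP-D3(BJ)/def2-SVP throughout: electronic energies in the gas phase, with barriers from the reactant at its lowest located minimum. From B3LYP-D3(BJ)/def2-SVP to ωB97M-V/def2-TZVP this step's barrier goes from 41.3 kcal/mol to 44.7 kcal/mol: by +3.4 kcal/mol. Of its class 132 steps are computed alike: for them that move has a median of +3.4 kcal/mol, and eight of ten lie between +2.7 kcal/mol and +4.7 kcal/mol: this step lies inside that span. Add the class's median to a barrier at B3LYP-D3(BJ)/def2-SVP: in eight of ten or more of these steps the sum lay within 1.3 kcal/mol of the barrier at ωB97M-V/def2-TZVP; on a next step of the class allow for as much. Tried on this step: 44.7 kcal/mol expected, 44.7 kcal/mol found at ωB97M-V/def2-TZVP: off by 0.0 kcal/mol, inside the allowance.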